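What the forecaster had before it in this case were the structures, the bonds that change, the level, the medium and the question asked, and it had no number from the calculation. The step as drawn is `CCC/[C:8](C)=[S+:3]/[O-:2].c1cncc([C:1]#[CH:6])c1>>CCC[C@:8]1(C)[S:3][O:2][CH:6]=[C:1]1c1cccnc1`. The step drawn here, read from left to right, is a 1,3-dipolar cycloaddition of a sulfine (a thiocarbonyl oxide) to an alkyne. Partner A is `CCC/[C:8](C)=[S+:3]/[O-:2]`, which bears O2, S3 and C8, and partner B is `[CH:6]#[C:1]c1cccnc1`, which bears C1 and C6.

The drawing alone says a good deal. C8 carries a methyl and a propyl group, S3 bears the formal positive charge, and O2 bears the formal negative charge. C1 carries the pyridine ring, and C6 is the terminal carbon of the alkyne. The new bonds C8-C1 and O2-C6 close a ring of five atoms: C8, S3, O2, C6 and C1. In the drawn product, C8-S3 is a single bond and C1-C6 is a double bond.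

The forecaster judged that the sulfine would be a sluggish dipole with a fairly strong carbon-sulfur double bond. It reasoned that the pyridyl group would activate the alkyne only modestly. It expected the groups on C8 to add further cost, and it guessed its barrier above the complex of the two partners from these considerations. The forecaster reasoned that the substituents on C8 and C1 would burden the new carbon-carbon bond, and it expected that distance to exceed the carbon-oxygen distance at the transition state. It expected both forming bonds to lie in the ordinary range. It thought that a weak sulfur-oxygen bond would leave the new ring only moderately stabilised, and it expected the transition state to be central.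

Now the calculation. There, the path has a single stage, and the saddle point has a single imaginary frequency of 465i cm-1. The geometry comes next. The carbon-carbon bond comes to a C8-C1 distance of 1.53 Å at the product end of the path, against a C8-C1 distance of 2.47 Å at the transition state. The forecast of 2.30 Å for C8-C1 was 0.17 Å too short. The carbon-oxygen bond comes to an O2-C6 distance of 1.35 Å at the product end of the path, against an O2-C6 distance of 1.90 Å at the transition state. The forecast of 2.05 Å for O2-C6 was 0.15 Å too long, which counts as a hit. C8-C1 makes up 36% of the stretching of the two forming bonds in the imaginary mode, and O2-C6 makes up 64% of the stretching of the two forming bonds in the imaginary mode.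

The electronic structure of the saddle point is the next question, and here by bond order is meant the Wiberg bond order in the IAO basis, by charge the IAO charge, at B3LYP-D3(BJ)/def2-SVP. The forming bonds stand at a C8-C1 bond order of 0.24 at the transition state and an O2-C6 bond order of 0.43. The bonds already present in the partners show a C8-S3 bond order of 1.33, a C1-C6 bond order of 2.38 and an S3-O2 bond order of 1.08. C8-C1 has covered 25% of the way to its product bond order, and O2-C6 has covered 39% of the way to its product bond order. On average the two forming bonds stand at 32% of their change in bond order, and the structure has a synchronicity of 0.78 at the transition state. On the position of the saddle point along the path, the blind forecast that the transition state would be central does not hold: the transition state is early.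

Charge is the following matter. Between the partners, partner A has given up 0.06 e of charge at the transition state, and partner B has taken up 0.06 e of charge at the transition state. At the oxygen terminus, the path goes from -0.81 e on O2 at the reactant end of the path to -0.65 e on O2 at the transition state. At the carbon terminus of the same partner, it goes from -0.18 e on C8 at the reactant end of the path to -0.09 e on C8 at the transition state. The isolated molecules offer a view of their frontier orbitals: partner A has the HOMO of partner A at -6.3 eV at B3LYP-D3(BJ)/def2-SVP and the LUMO of partner A at -1.7 eV at B3LYP-D3(BJ)/def2-SVP. Partner B has the HOMO of partner B at -6.9 eV at B3LYP-D3(BJ)/def2-SVP and the LUMO of partner B at -1.5 eV at B3LYP-D3(BJ)/def2-SVP. The gap from the HOMO of partner A to the LUMO of partner B at B3LYP-D3(BJ)/def2-SVP, 4.9 eV, is smaller than the gap from the HOMO of partner B to the LUMO of partner A at B3LYP-D3(BJ)/def2-SVP, 5.2 eV.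

The energies remain, and for them the level is M06-2X/def2-TZVP//B3LYP-D3(BJ)/def2-SVP in the gas phase and the energies are given in electronic energy, unless something else is named; a barrier is counted from the complex of the two partners. Between the two ends, the calculation gives a -38.3 kcal/mol reaction energy in electronic energy between the minima at the two ends of the path at M06-2X/def2-TZVP//B3LYP-D3(BJ)/def2-SVP in the gas phase. The price of the saddle-point shapes falls on both partners: the electronic distortion energy of partner B at B3LYP-D3(BJ)/def2-SVP in the gas phase, 10.3 kcal/mol, is smaller than that of partner A, 16.1 kcal/mol. Set against that price stands an electronic interaction energy of -14.2 kcal/mol between the two distorted partners at the transition state at B3LYP-D3(BJ)/def2-SVP in the gas phase. The height of the saddle point is the last question. The barrier in electronic energy above the complex of the two partners in the gas phase, always with the saddle point and the minima on both sides as optimised at B3LYP-D3(BJ)/def2-SVP, comes to 21.1 kcal/mol at B3LYP-D3(BJ)/def2-SVP, 27.5 kcal/mol at B3LYP-D3(BJ)/def2-TZVP, 25.7 kcal/mol at M06-2X/6-311+G(d,p), 25.5 kcal/mol at PBE0-D3(BJ)/def2-TZVP and 30.1 kcal/mol at M06-2X/def2-TZVP. The blind forecast of 24.0 kcal/mol for the barrier in electronic energy above the complex of the two partners at M06-2X/def2-TZVP//B3LYP-D3(BJ)/def2-SVP in the gas phase was 6.1 kcal/mol too low.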